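`[N+]([O-])(=O)c1n2cc([cH:2][c:10](-[c:7]3[cH:4]ccc[c:8]3C([F:3])(F)F)[c:6]2[n:5]c1CS(=O)(=O)c1ccccc1)Cl`

The part that moves is the phenyl ring on C7, which turns about the bond C10-C7 against the fused bicycle: `[N+]([O-])(=O)c1n2cc([cH:2][c:10](-[c:7]3[cH:4]ccc[c:8]3C([F:3])(F)F)[c:6]2[n:5]c1CS(=O)(=O)c1ccccc1)Cl`

What happens here is a turn around the bond linking two aromatic rings, through the plane. Around C10-C7, C6 belongs to a fused ring, C2 bears a hydrogen, C8 bears a trifluoromethyl group and C4 bears a hydrogen. The origin of both energies and geometries is the neural network potential OrbMol v2. Going through the plane brings C6 past C4 and C2 past C8. Only this passage was computed, not the one that brings C6 past C8.

Before any number existed, the forecaster read the drawing around C10-C7 and noted a single real ortho group, the trifluoromethyl on C8, which on this path had to pass the plain hydrogen on C2. The forecaster judged that the start had to be strongly twisted, as that group could not lie in the plane of the bicycle, yet stopped short of a perpendicular form, since conjugation and the open fusion side pulled the rings somewhat towards flatness. In the flat form the forecaster saw the trifluoromethyl group pressed against the hydrogen on C2, which the neighbouring chlorine buttressed, and took this contact as the main cost. That cost, the forecaster reasoned, had to be paid through splayed bond angles, some out-of-plane buckling and a turn of the trifluoromethyl group that let one fluorine, perhaps F3, straddle the hydrogen. The other side looked gentle to the forecaster: H4 faced C6 and lay near the lone pair of N5, which cost little and perhaps gave a weak attraction. Regained conjugation was counted as a minor help, muted by the electron-poor bicycle. From a single large group passing a hydrogen, the forecaster settled on a barrier of moderate height.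

The calculation then followed the motion from end to end. The twist of one ring against the other goes from about 70° in the form it leaves to 1° at the saddle and to about 65° in the form it reaches. On the twist at the start the forecaster offered 62°, which is about 8° too narrow. The potential approximates ωB97M-V with def2-TZVPD. The two sides of the passage can now be read atom by atom. Where C6 passes C4, the nearest approach is N5···H4 at 1.96 Å. Where C2 passes C8, the nearest approach is H2···F3 at 2.04 Å. The torsion angle C6-C10-C7-C8 is -179° at the saddle. The frame around the turning bond gives two further readings. C10-C7 runs from 1.49 Å in the form it leaves to 1.51 Å at the saddle point and to 1.49 Å in the form it reaches. The angle C10-C7-C4 reads 117° in the transition structure, against 119° in the form it leaves and 118° in the form it reaches. The energies complete the account. Barriers start from the starting minimum, as gas-phase electronic energy, except where stated. The passage costs a barrier of 12.2 kcal/mol in electronic energy. The path began from a single starting conformer. On the barrier in electronic energy the forecaster named 12.0 kcal/mol, which is 0.2 kcal/mol too low. The thermal treatment gives 13.1 kcal/mol as the free energy of activation at 298 K (low modes after Grimme). The end minus the start comes to 0.7 kcal/mol in electronic energy, and the two count as level. In free energy at 298 K, the end minus the start is 0.2 kcal/mol.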